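How do the two routes by which `C[C@@H:7]1[C:5](=O)[CH:8]=[C:3]1c1ccncc1` opens its four-membered ring differ, and what does the calculation say about each?

Start with the bonds, and let us take them slowly. One bond has to break: C5-C7, the ring bond between the carbonyl carbon C5 and C7, the carbon that carries the methyl group. No bond forms anywhere in this reaction. The drawn orders of other ring bonds change as well. C5-C8 rises to a double bond. C3-C7 rises to a double bond. C8-C3 drops to a single bond. Look at where each atom ends up. C5 becomes the central carbon of a ketene end, still joined to its oxygen. C3 keeps the pyridine ring. C7 is a stereocentre in the reactant and an alkene carbon in the product.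

For the E-alkene path the drawing is `C[C@@H:7]1[C:5](=O)[CH:8]=[C:3]1c1ccncc1>>C/[CH:7]=[C:3](/c1ccncc1)[CH:8]=[C:5]=O`, and for the Z-alkene path it is `C[C@@H:7]1[C:5](=O)[CH:8]=[C:3]1c1ccncc1>>C/[CH:7]=[C:3](\c1ccncc1)[CH:8]=[C:5]=O`. Both paths break C5-C7, and the fork lies in how the groups end up at the new double bond, C3-C7. In `C/[CH:7]=[C:3](\[CH:8]=[C:5]=O)c1ccncc1`, the E-alkene, the methyl group on C7 and the pyridine ring on C3 stand on opposite sides of that double bond. In `C/C=C(/C=C=O)c1ccncc1`, the Z-alkene, they stand on the same side.

That leaves some questions open, and we can take them one at a time. How far along is each path at its transition state? How high is each barrier? And where do the two products lie relative to the reactant?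

Follow each path up to its saddle point. To talk about progress we need a yardstick: the bond orders are of Wiberg's kind, in the IAO basis, at B3LYP-D3(BJ)/def2-SVP. On that yardstick, the transition state is central in both paths. Now put the two saddle points next to each other at the breaking bond: the two paths are about the same in the C5-C7 distance and the share of its change in bond order that C5-C7 has made, all at the transition state.

Now for the energies. The level here is ωB97M-V/def2-TZVP//B3LYP-D3(BJ)/def2-SVP in the gas phase and the kind of energy electronic energy, save where another is named; a barrier is measured from the reactant at its lowest located minimum. In the calculation, going from the Z-alkene path to the E-alkene path raises the barrier in electronic energy above the reactant at its lowest located minimum at ωB97M-V/def2-TZVP//B3LYP-D3(BJ)/def2-SVP in the gas phase by 3.5 kcal/mol, from 27.8 kcal/mol to 31.3 kcal/mol. For the verdict between the two, the Z-alkene path is favoured over the E-alkene path, of the paths computed.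

Next, turn to the far end of each path, where the ring has gone and the products stand: the reaction energy in electronic energy between the reactant and the product, each at its lowest located minimum at ωB97M-V/def2-TZVP//B3LYP-D3(BJ)/def2-SVP in the gas phase on the Z-alkene path, 0.8 kcal/mol, and that on the E-alkene path, 0.3 kcal/mol, are about the same.

Last comes a second pair of barriers, for you to weigh beside the first pair: the barrier in electronic energy above the reactant at its lowest located minimum at B3LYP-D3(BJ)/def2-SVP in the gas phase on the E-alkene path, 28.4 kcal/mol, is higher than that on the Z-alkene path, 25.0 kcal/mol.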